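The bonds that have to be made and broken can be read off the labels of `c1ccc([C:8]([CH:10]=[C:1]=[O:2])=[O:6])cc1.C[C:3](CC(F)(F)F)=[O:9]>>C[C@@:3]1(CC(F)(F)F)[O:6][C:8](c2ccccc2)=[CH:10][C:1](=[O:2])[O:9]1`. Two bonds form: O6-C3 and C1-O9. No bond breaks outright, and neither molecule loses an atom. Beyond the two new bonds, the drawing asks for a reshuffling of orders among bonds that stay.

Which atoms does each molecule contribute? The ketene contributes O6, the oxygen of its benzoyl carbonyl, and C1, the ketene carbon that carries O2. The ketone contributes its carbonyl pair, C3 and O9. O6 ends up on C3 and O9 ends up on C1, so each molecule hands over one oxygen and one carbon, and the two connections cross.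

What becomes of the bonds already there? At the ketone, C3-O9 drops to a single bond. C3 starts as a carbonyl carbon and ends with four single bonds: to the methyl group, to the methylene that bears the trifluoromethyl group, to O6 and to O9. At the benzoyl end, O6-C8 drops to a single bond. Along the carbon chain, C10-C1 drops to a single bond and C8-C10 rises to a double bond, with the phenyl group still on C8 and the hydrogen still on C10. O2-C1 is drawn double on both sides, so the drawing shows no change there.

What structure comes out? The product `C[C@:3]1(CC(F)(F)F)[O:9][C:1](=[O:2])[CH:10]=[C:8](c2ccccc2)[O:6]1` holds a six-membered ring with two oxygens in it. The ring runs C3, O6, C8, C10, C1, O9 and back to C3. O2 stays outside the ring as the carbonyl oxygen on C1. C3 carries four different substituents and is drawn as a stereocentre.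

Each number in a solvent rests on single points at the gas-phase geometries, in electronic energy at B3LYP-D3(BJ)/def2-SVP, and is set against the gas phase; the barrier is counted from the complex of the two partners; up to 0.5 kcal/mol counts as about the same.

The calculation gives a barrier of 7.1 kcal/mol in the gas phase.

The conductor-like model raises the barrier by 1.1 kcal/mol in acetonitrile and raises it by 0.6 kcal/mol in toluene.

SMD raises the barrier by 0.4 kcal/mol in acetonitrile and raises it by 0.1 kcal/mol in toluene: both count as about the same as in the gas phase.

The two continuum models part most for acetonitrile: SMD gives a barrier 0.7 kcal/mol lower than the conductor-like model.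

By charge is meant the IAO charge.

The labelled atoms are, as drawn, O6 and C8 of the benzoyl carbonyl, C10, C1 and O2 of the ketene unit, and C3 and O9 of the ketone carbonyl; at them O6-C3 and C1-O9 form, C8-C10 rises to a double bond, and O6-C8, C10-C1 and C3-O9 each drop to a single bond.

Signs aside, the labelled atoms bear about as much charge at the transition state as at the reactant end of the path.

In every 100 steps computed alike whose labelled atoms bear about as much charge, signs aside, at the transition state, acetonitrile in the conductor-like model lowers the barrier in 46, raises it in 18 and leaves it about the same in 36: this step belongs to the 18 with the higher barrier; in SMD acetonitrile leaves this step's barrier about the same.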